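How high is the barrier for the saturated ring of this amine to begin its motion? The drawing sets out the case. `c1(C(F)(F)F)ccc(-c2sc3c(nc([n:6][c:3]3[N:4]3[CH2:8][CH2:5][CH:7]([NH2:9])[CH2:2][CH2:1]3)N)c2)cc1` Its fused core joins a pyrimidine ring bearing an amino group to a thiophene ring bearing a phenyl ring with a trifluoromethyl group. C3 of the pyrimidine, next to N6, holds N4, and the ring runs N4-C1-C2-C7-C5-C8 and closes back on N4, with the amino nitrogen N9 on C7. The step is a piperidine ring moving out of its chair. The moving atoms are those of this ring alone, and the fused core stays attached through the C3-N4 bond. The neural network potential OrbMol v2 yielded the structures and energies. N9 on C7 is axial in the starting chair.

The forecaster, given only the drawing and the motion, began from the parent carbocycle, where leaving the chair passes a half-chair-like crest with several eclipsed bonds and lands in a twist-boat above the chair in energy. The forecaster reasoned that N4, strongly conjugated into the electron-poor heteroaromatic ring, was flattened and already held part of the torsional distortion the crest needed, and that its shorter carbon-nitrogen bonds altered the eclipsing cost, which pointed to a barrier slightly under the carbocyclic value. The contacts of C1 and C8 with the N6 side and the sulfur side of the fused system were judged to be present in the chair and little changed by the twist, though the twist might ease them a bit while keeping conjugation cost something. The forecaster then took the start as the less favourable chair, in which gauche contacts of N9 with axial hydrogens on C1 and C8 raised the starting energy, whereas in the twist-boat N9 could reach a pseudo-equatorial position and shed that penalty, lowering crest and end relative to the start. A weak contact between the amine hydrogens and N4 counted for little in this view, as the lone pair of that nitrogen was delocalised. The forecaster settled on a modest barrier and a moderately uphill end point, both somewhat below those of the unsubstituted ring.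

Gas-phase electronic energy is meant, counted from the first minimum. The calculation gives a 4.6 kcal/mol barrier and 3.1 kcal/mol for the reverse step. A single starting conformer lies behind the barrier. On the barrier the forecaster said 9.0 kcal/mol, which is 4.4 kcal/mol too high. From the chair the ring goes over to a twist-boat. In the chair the ring's puckering amplitude is 0.55 Å, at the top of the barrier 0.62 Å, in the twist-boat 0.76 Å. At N4, the atom that ties the ring to the fused core, the angles and the torsion give their own account. The total of the bond angles around N4 reads 359° at the top of the barrier, against about 355° in the chair and about 355° in the twist-boat. At the top of the barrier the departure from flat about C3-N4 comes to about 10°. The energy of the end point completes the profile. Counted from the start, the final form is 1.5 kcal/mol higher. For the end minus the start the forecast stood at 3.8 kcal/mol, 2.3 kcal/mol too high. The potential was trained to match ωB97M-V/def2-TZVPD. Whether this chair is the lower of the two was not computed. The inverted chair lies beyond this step and was not computed.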